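`[CH:7]#[N+:3][S-:2].C[C:4](C)=[CH:9]C=O>>C[C:4]1(C)[CH:7]=[N:3][S:2][C@@H:9]1C=O`

`C[C:7]#[N+:3][S-:2].C[C:4](C)=[CH:9]C=O>>C[C:7]1=[N:3][S:2][C@H:9](C=O)[C:4]1(C)C`

As drawn, from left to right, either reaction is a 1,3-dipolar cycloaddition of a nitrile sulfide to an alkene.

One change separates the two: C7 bears a hydrogen atom in the hydrogen member and a methyl group in the methyl member. The rest of the drawing is the same in both. On the left stands the nitrile sulfide, a three-atom chain of C7, N3 and S2, with a triple bond between C7 and N3, a formal plus charge on N3 and a formal minus charge on S2. Its partner, identical in both members, is an aldehyde: the C4-C9 double bond stands right next to the carbonyl group on C9, C4 carries two methyl groups, and C9 carries one hydrogen. Two bonds form, C7-C4 and S2-C9, and no bond breaks as drawn. C7-N3 drops to a double bond, and C4-C9 drops to a single bond. So the varied group sits directly on a reacting atom: C7 is the carbon that takes on the new bond to C4. Each product is a five-membered ring of three carbons, one nitrogen and one sulfur. Around that ring run C7, N3, S2, C9 and C4, with the aldehyde group on C9 and the two methyl groups on C4.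

All barriers here are electronic energies in the gas phase; one set of geometries, from B3LYP-D3(BJ)/def2-SVP, serves both levels; which barrier is the lower is said only for gaps over 1.0 kcal/mol; both members' barriers are counted from the separated molecules.

At B3LYP/def2-SVP the calculation gives 12.4 kcal/mol for the hydrogen member and 16.0 kcal/mol for the methyl member: the hydrogen member has the lower barrier, by 3.6 kcal/mol.

The hydrogen member's barrier stands at 4.2 kcal/mol and the methyl member's at 5.8 kcal/mol at B3LYP-D3(BJ)/def2-SVP: the two lie 1.6 kcal/mol apart, and the hydrogen member has the lower barrier.

Between B3LYP/def2-SVP and B3LYP-D3(BJ)/def2-SVP the two barriers move by -8.2 kcal/mol (the hydrogen member) and -10.2 kcal/mol (the methyl member); taken as the methyl member's barrier less the hydrogen member's, the gap is +3.6 kcal/mol at B3LYP/def2-SVP and +1.6 kcal/mol at B3LYP-D3(BJ)/def2-SVP, a move of 2.0 kcal/mol.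

Across 522 counted pairs of 364 reactions in this class, barriers move by 9.3 kcal/mol in the median, gaps by 0.6 kcal/mol, each taken without its sign; in eight of ten pairs the gap moves by 1.8 kcal/mol at most; 317 of the pairs have a gap that is called at B3LYP/def2-SVP: at B3LYP-D3(BJ)/def2-SVP the order is kept in 227 of these, turned round in 8 and too close to call in 82; the count takes in this pair too.

Should a further pair of this class come up, the gap at B3LYP/def2-SVP stands for the gap at B3LYP-D3(BJ)/def2-SVP, give or take 1.8 kcal/mol in eight cases of ten; a barrier by itself moves by 9.3 kcal/mol in the median, at least twice as far as a gap (0.6 kcal/mol); what is counted is what the change of level does to a pair's gap, not the error of either level.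

For this pair the gap's move is 2.0 kcal/mol: beyond the 1.8 kcal/mol that covers eight cases of ten; the pair's order holds: the hydrogen member has the lower barrier at B3LYP/def2-SVP and at B3LYP-D3(BJ)/def2-SVP.

How often such an estimate holds was counted on some computed cases of the class; for further cases it may hold less often.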